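`N#Cc1ccc(/[CH:5]=[CH:9]/[O:1][CH2:4][C:3]#[CH:2])cc1>>N#Cc1ccc([C@H:5]([CH:2]=[C:3]=[CH2:4])[CH:9]=[O:1])cc1`

`c1ccc(O/[CH:5]=[CH:9]/[O:1][CH2:4][C:3]#[CH:2])cc1>>c1ccc(O[C@@H:5]([CH:2]=[C:3]=[CH2:4])[CH:9]=[O:1])cc1`

Taken from left to right as drawn, the one reaction is a propargyl Claisen-type [3,3]-sigmatropic rearrangement to an allene and so is the other.

Both members share one labelled skeleton and one change of bonds. On the left-hand side of each reaction, a carbon-carbon double bond between C5 and C9 carries O1 on C9, and O1 is joined through the methylene carbon C4 to an alkyne made up of C3 and C2, with C2 as its terminal carbon. On the right-hand side of each reaction stands an aldehyde, with C9 and O1 as its carbonyl group, attached to C5, and C5 also bears an allene running from C2 through C3 to the methylene end C4. The right-hand side has the bond C5-C2, which the left-hand side lacks; the bond O1-C4 is gone. C9-O1 rises to a double bond, and C4-C3 rises to a double bond. C5-C9 drops to a single bond. C3-C2, a triple bond on the left-hand side, is a double bond on the right-hand side. The one group that is changed is the substituent on C5: the 4-cyanophenyl member has a 4-cyanophenyl group there, bound through a ring carbon, and the phenoxy member has a phenoxy group, bound through its oxygen atom. On both sides of each reaction this group sits directly on C5, an atom whose bonds change.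

Neither kind of energy has structures of its own: structures and harmonic frequencies are those of B3LYP-D3(BJ)/def2-SVP; for both members the reaction energy is taken between the reactant and the product, each at its lowest located minimum, right-hand side less left-hand side; lower means more negative or less positive, and a lower member is named only where the two differ by more than 1.0 kcal/mol; what is compared throughout is the reaction energy at B3LYP-D3(BJ)/def2-SVP in the gas phase; in the free energies the temperature is 298.15 K and each molecule is an ideal gas at 1 atm. In electronic energy the reaction energy of the 4-cyanophenyl member is -18.9 kcal/mol and that of the phenoxy member -25.3 kcal/mol: the phenoxy member is lower in reaction energy by 6.4 kcal/mol. In free energy the 4-cyanophenyl member shows a reaction energy of -20.3 kcal/mol, the phenoxy member one of -26.4 kcal/mol; the two differ by 6.1 kcal/mol, with the phenoxy member the lower. The phenoxy member's reaction energy less the 4-cyanophenyl member's equals the energy of an exchange on paper, in which the phenoxy member's reaction runs forwards and the 4-cyanophenyl member's backwards. The shifts from electronic energy to free energy are -1.4 kcal/mol (the 4-cyanophenyl member) and -1.1 kcal/mol (the phenoxy member); the difference was -6.4 kcal/mol and becomes -6.1 kcal/mol: a change of 0.3 kcal/mol. In this class, where 79 pairs of 54 reactions are counted, one reaction energy shifts by 1.2 kcal/mol and a pair's difference by 0.9 kcal/mol (median sizes); in eight pairs out of ten the difference changes by 1.5 kcal/mol at most; of 69 pairs with a lower member in electronic energy, that member is still the lower in free energy in 67, the other one in none, and the call is too close in 2; that count includes this pair. Looking ahead to the next pair of this class, take the difference as it stands in electronic energy and use that value in free energy: eight pairs out of ten stay within 1.5 kcal/mol; of the 69 ranked pairs the ranking survives in 67; the 0.9 kcal/mol of a difference compares with 1.2 kcal/mol for a reaction energy on its own: larger, though not double; the 1.5 kcal/mol reflects how the differences scatter, not how accurate the harmonic treatment is. Carried over unchanged, this pair's difference would be off by 0.3 kcal/mol, within the 1.5 kcal/mol allowed; the ranking is the same both times: the phenoxy member lies lower in electronic energy and in free energy.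

How often such an estimate holds was counted on some computed cases of the class; for further cases it may hold less often.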